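The bonds to be made and changed carry their atom labels in this drawing: `Clc1ccc([C:2]#[N+:8][S-:5])cc1.C[C:4]#[CH:7]>>C[c:4]1[s:5][n:8][c:2](-c2ccc(Cl)cc2)[cH:7]1`. The step drawn here, read from left to right, is a 1,3-dipolar cycloaddition of a nitrile sulfide to an alkyne. Two bonds have to be made, C2-C7 and S5-C4. No bond has to be broken outright. The two triple bonds of the starting materials, C2-N8 and C7-C4, stay between the same atoms and end up as bonds of the new ring.

Take the partners one at a time. The left-hand molecule is the nitrile sulfide, a chain of three atoms: C2, N8 and S5. The triple bond C2-N8 sits at one end of the chain, and a single bond joins the nitrogen to the sulfur. The formal plus charge is on N8 and the formal minus charge on S5. C2 carries a para-chlorophenyl ring, with the chlorine opposite the point of attachment, and that ring has no bond on the list of changes. The right-hand molecule is propyne, a terminal alkyne. Its inner carbon C4 carries the methyl group, and its end carbon C7 carries one hydrogen.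

The drawing fixes which way round the two partners join. The sulfur end of the nitrile sulfide goes onto the methyl-bearing carbon, and the aryl-bearing carbon goes onto the hydrogen-bearing one.

What comes out is an isothiazole, a five-membered ring of S5, N8, C2, C7 and C4 with no formal charges left. C2 keeps the para-chlorophenyl ring, C7 its hydrogen and C4 its methyl group. The geometries come from B3LYP-D3(BJ)/def2-SVP; the barriers, electronic energies in the gas phase, count from the separated molecules. This step's barrier reads 7.8 kcal/mol at B3LYP-D3(BJ)/def2-SVP and 11.9 kcal/mol at ωB97M-V/def2-TZVP, a move by +4.1 kcal/mol. Among the 298 steps of its class computed alike the median move is +3.9 kcal/mol; between +3.2 kcal/mol and +5.3 kcal/mol lie eight of ten: this step lies inside that span. For a next step of this class computed alike: add the class's median to the barrier at B3LYP-D3(BJ)/def2-SVP and allow for 1.4 kcal/mol: so near the sum came to the barrier at ωB97M-V/def2-TZVP in eight of ten or more of these steps. On this step itself 7.8 kcal/mol with the median added gives 11.7 kcal/mol, 0.2 kcal/mol from the 11.9 kcal/mol at ωB97M-V/def2-TZVP: within that allowance.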